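Which groups sit on or next to the reacting atoms? The reaction as drawn is `Br[C:2]#[N+:7][O-:4].O=C1CCC[CH:8]=[C:3]1F>>O=C1CCC[C@@H:8]2[C:2](Br)=[N:7][O:4][C@:3]12F`. One partner is a nitrile oxide, a chain of three atoms, C2, N7 and O4. Bromine sits on C2, N7 bears a formal plus charge and O4 a formal minus charge. C2-N7 is drawn as a triple bond, and O4-N7 as a single bond. The other partner is a six-membered ring with a ketone, three methylene groups and one double bond, C8-C3. C3 bears fluorine and is joined directly to the carbonyl carbon. C8 bears one hydrogen and is joined to a methylene group of the ring.

Which atoms of the two partners become joined? The product answers this by its connections: C2 is bonded to C8, and O4 is bonded to C3. So the carbon end of the chain goes to the ring carbon with the hydrogen, and the oxygen end goes to the ring carbon with the fluorine. Two bonds form, C2-C8 and O4-C3, and each links one partner to the other.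

What becomes of the bonds already present? C8-C3 drops to a single bond. C2-N7 is triple on the left and double on the right, with bromine still on C2. O4-N7 is drawn single on both sides. The ketone, the three methylene groups and the fluorine on C3 appear unchanged in the product.

What do the ring carbons look like in the product? C3 now has four neighbours: fluorine, O4, C8 and the carbonyl carbon. C8 has hydrogen, C2, C3 and a methylene carbon. The product is drawn with a defined configuration at both.

What shape does the step pass through? At the saddle point the reacting atoms C2, N7, O4, C3 and C8 form a ring of five atoms. How high is that saddle point?

Each number in a solvent rests on single points at the gas-phase geometries, in electronic energy at B3LYP-D3(BJ)/def2-SVP, and is set against the gas phase; the barrier is counted from the complex of the two partners; up to 0.5 kcal/mol counts as about the same. For the addition of C2 and O4 across C8-C3, the calculation finds a barrier of 12.5 kcal/mol in the gas phase.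

With the conductor-like model, acetonitrile lowers the barrier by 1.9 kcal/mol; toluene lowers it by 0.9 kcal/mol. With SMD, acetonitrile lowers the barrier by 2.1 kcal/mol; toluene lowers it by 0.6 kcal/mol. For each solvent the two continuum models, the conductor-like one and SMD, give barriers within 0.5 kcal/mol of each other.

The charges are IAO charges. The labelled atoms are C2, N7 and O4 of the chain and C3 and C8 of the ring; at them C2-C8 and O4-C3 form, C8-C3 drops to a single bond, and C2-N7 is triple on the left and double on the right. Signs aside, the labelled atoms bear 0.14 e less charge at the transition state than at the reactant end of the path. In every 100 steps computed alike whose labelled atoms bear over 0.10 e less charge, signs aside, at the transition state, acetonitrile in the conductor-like model lowers the barrier in 31, raises it in 33 and leaves it about the same in 36: this step belongs to the 31 with the lower barrier; in SMD acetonitrile lowers this step's barrier.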